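`Fc1c(F)c(F)c([C@@H:5]2[CH:1]=[CH:4][CH:6]=[CH:9]2)c(F)c1F`

Notes to self, structures first. The only substituent anywhere near the reacting atoms is a pentafluorophenyl group, and it sits directly on C5, the carbon that also holds H5. The aryl ring has five fluorines, one on every carbon except the one joined to C5, and two of them sit on the aryl carbons next to that link. The other ring atoms are plain: C1, C4, C6 and C9 each bear one hydrogen and no other group. C1 and C9 are the two ring neighbours of C5, which puts the aryl group one atom away from each of them.

The whole thing, labelled: `Fc1c(F)c(F)c([C@@H:5]2[CH:1]=[CH:4][CH:6]=[CH:9]2)c(F)c1F>>Fc1c(F)c(F)c([C:5]2=[CH:1][CH:4]=[CH:6][CH2:9]2)c(F)c1F`

As drawn, from left to right, this step is a [1,5]-sigmatropic hydrogen shift.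

Left side first. The reactant is a cyclopentadiene, a ring of five carbons with two double bonds and one saturated carbon, and the aryl group stands on that saturated carbon. In the labels, C1-C4 and C6-C9 are the double bonds, and C5 is the saturated carbon. C5-C1 and C4-C6 are drawn single.

Right side: again a cyclopentadiene, now with the aryl group on a carbon of a double bond. C5 has lost H5 and keeps the aryl group. C9 now carries the former H5 beside the hydrogen it already had, which makes it the methylene carbon of the ring.

Bond by bond. H5-C9 forms. H5-C5 breaks. C5-C1 rises to a double bond, and C4-C6 rises to a double bond as well. C1-C4 drops to a single bond, and C6-C9 drops to a single bond too. That makes one bond formed, one broken and four changing order. The ring stays intact, its carbons stand in the same sequence, and the aryl group and its fluorines stay where they are. H5 crosses between two ring neighbours, and the two double bonds move one position along the ring.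

The question for the path: how far have H5-C9 and H5-C5 come at the saddle point?

Energies are electronic, at B3LYP-D3(BJ)/def2-SVP in the gas phase, counted from the minimum at the reactant end of the path; how far a bond has come means the share made of its change in Wiberg bond order between the path's two ends. The barrier comes to 23.6 kcal/mol, the reaction energy to -7.5 kcal/mol. The saddle point in numbers: H5-C9 1.33 Å (bond order 0.40) and H5-C5 1.30 Å (bond order 0.45). On the mean the two forming and breaking bonds have come 47% of their way at the saddle point; the 508 steps of its class computed alike show a median of 49%, eight of ten between 47% and 51%: this step lies at the lower edge of that span, within a point of its end. Of these steps the half with a reaction energy of -3.4 kcal/mol or under has its saddle points at a median of 49%, the other half at 50%: within a point of each other: in this class the two halves do not part; this step is of the half with the lower reaction energies. Its class beside two others computed alike, in the order of their median reaction energies; each gives that median and the median of how far the bonds have come at the saddle points: 65 steps of the kind a loss of carbon dioxide from a dioxazolone to an isocyanate (the Lossen type): -46.0 kcal/mol, 45%; 97 steps of the kind a transfer of two hydrogens from an amine borane to a carbonyl group: -15.3 kcal/mol, 38%; this step's own class, 508 steps: -3.4 kcal/mol, 49%. In this step's class the bonds have come within 2 points of the class's median in eight of ten or more of the steps: so much to allow for on a next step of the class.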